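Bonds to make in `COC(=O)C[C:6]#[N+:5][S-:3].c1coc([CH:9]=[CH2:2])n1>>COC(=O)C[C:6]1=[N:5][S:3][C@H:9](c2ncco2)[CH2:2]1`: C6-C2 and S3-C9. Those two are the only new ones, and no bond is drawn as breaking outright. What gives way is bond order: C6-N5 is drawn triple on the left and double on the right, and C2-C9 drops to a single bond.

Now the left partner, `COC(=O)C[C:6]#[N+:5][S-:3]`, a nitrile sulfide. C6 carries the side chain, a methylene joined to a methyl ester, and is triply bonded to N5. N5 has the formal plus charge and S3, at the end of the chain, the formal minus. That gives a chain of three atoms, C6, N5, S3, and the two outer ones take the new bonds. N5 gets none.

The right partner, `[CH2:2]=[CH:9]c1ncco1`, is an oxazole ring with a vinyl group on the ring carbon between oxygen and nitrogen. C9 is the vinyl carbon attached to that ring, and C2 is the methylene end. The oxazole atoms carry no labels and the ring is drawn the same on both sides, so for these notes it just rides along on C9.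

Which end meets which? The drawn product says it: `COC(=O)C[C:6]1=[N:5][S:3][C@H:9](c2ncco2)[CH2:2]1`. C6 is bonded to the methylene end C2, and S3 to C9, the carbon with the oxazole on it. Walk round the new ring: C6, N5, S3, C9, C2, back to C6. That makes five ring atoms, three from the left partner and two from the right. The formal charges on N5 and S3 are gone in the product, the ester side chain still hangs on C6, and C9 is a stereocentre as drawn.

Next question: how high is the pass from the two partners to this ring?

Energies are electronic, at B3LYP-D3(BJ)/def2-SVP; the barrier is counted from the complex of the two partners; each number in a solvent rests on single points at the gas-phase geometries and is set against the gas phase; 0.5 kcal/mol or less counts as about the same. The calculation finds a barrier of 10.7 kcal/mol in the gas phase for this cycloaddition. For acetonitrile, the conductor-like model raises the barrier by 0.9 kcal/mol; SMD raises it by 0.9 kcal/mol. For toluene, the conductor-like model raises the barrier by 0.5 kcal/mol; SMD raises it by 1.0 kcal/mol: the first counts as about the same as in the gas phase. Between the two solvents in the conductor-like model the barrier differs by 0.4 kcal/mol, which counts as about the same. The charges are IAO charges. The labelled atoms are C6, N5 and S3 of the left partner and C9 and C2 of the vinyl group; at them C6-C2 and S3-C9 form, C6-N5 goes from drawn triple to drawn double, and C2-C9 drops to a single bond. Signs aside, the labelled atoms bear about as much charge at the transition state as at the reactant end of the path. Take 100 steps computed alike whose labelled atoms bear about as much charge, signs aside, at the transition state: acetonitrile in the conductor-like model lowers the barrier in 51 of them, leaves it about the same in 33 and raises it in 16; this step is among the 16 with the higher barrier; in SMD acetonitrile raises this step's barrier.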